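`CC(C)[C:3]1=[C:7](Cl)[C:5](=[O:6])[C:4](=[O:1])[O:8]1>>CC(C)[C:3]([C:7](Cl)=[C:5]=[O:6])=[O:8].[C-:4]#[O+:1]`

`COC[C:3]1=[C:7](Cl)[C:5](=[O:6])[C:4](=[O:1])[O:8]1>>COC[C:3]([C:7](Cl)=[C:5]=[O:6])=[O:8].[C-:4]#[O+:1]`

Each of the two reactions drawn here, read from left to right, is a loss of carbon monoxide from a furan-2,3-dione to an alpha-oxoketene.

Same in the isopropyl member and the methoxymethyl member: a five-membered ring with one oxygen in it, one ring double bond, two adjacent carbonyl groups and a chlorine. Going round the ring: O8, C3, C7, C5, C4, back to O8. C3 and C7 share the ring double bond, C7 carries the chlorine, C5 carries O6 as a carbonyl oxygen, and C4 carries O1 the same way. Two bonds break, O8-C4 and C4-C5, and no bond forms. That takes C4 out of the ring with O1 attached, as carbon monoxide. An open chain stays behind. In it, O8-C3 rises to a double bond, C7-C3 drops to a single bond and C5-C7 rises to a double bond, while in the carbon monoxide C4-O1 rises to a triple bond. So C3 ends as a ketone carbon, and C7, still holding the chlorine, sits in the ketene unit with C5 and O6. The one change is the group on C3: isopropyl in the isopropyl member, methoxymethyl in the methoxymethyl member. C3 is on neither broken bond. It is bonded directly to O8, the atom that gives up C4, and its own bonds to O8 and C7 change order. Each reaction gives carbon monoxide and an alpha-oxoketene carrying that group on its ketone carbon.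

Either member's barrier starts from the reactant at its lowest located minimum; both levels use one set of geometries, optimised at B3LYP-D3(BJ)/def2-SVP; gaps of 1.0 kcal/mol or less are left uncalled; the kind of energy and the medium stay the same throughout: electronic energy, in the gas phase.

The barriers at M06-2X/def2-TZVP are 31.9 kcal/mol for the isopropyl member and 29.7 kcal/mol for the methoxymethyl member: the two lie 2.2 kcal/mol apart, and the methoxymethyl member has the lower barrier.

The isopropyl member's barrier stands at 31.0 kcal/mol and the methoxymethyl member's at 29.0 kcal/mol at ωB97M-V/def2-TZVP; the gap is 2.0 kcal/mol, and the lower barrier is the methoxymethyl member's.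

Going from M06-2X/def2-TZVP to ωB97M-V/def2-TZVP, the barrier of the isopropyl member moves by -0.9 kcal/mol, that of the methoxymethyl member by -0.7 kcal/mol: the gap (the methoxymethyl member's barrier less the isopropyl member's) goes from -2.2 kcal/mol to -2.0 kcal/mol and so moves by 0.2 kcal/mol.

Over 345 counted pairs, made of 238 reactions of this class, barriers move by 1.2 kcal/mol in the median, gaps by 0.2 kcal/mol, each taken without its sign; in eight of ten pairs the gap moves by 0.6 kcal/mol at most; counted over the 196 pairs whose gap is called at M06-2X/def2-TZVP: the same order at ωB97M-V/def2-TZVP in 186, the other order in none, too close to call in 10; the count takes in this pair too.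

With a further pair of the class in view, the gap at M06-2X/def2-TZVP stands for the gap at ωB97M-V/def2-TZVP, give or take 0.6 kcal/mol in eight cases of ten; the barriers themselves move at least twice as far: 1.2 kcal/mol in the median against 0.2 kcal/mol; these numbers leave aside how near either level comes to the truth.

This pair's gap moves by 0.2 kcal/mol, within the allowance of 0.6 kcal/mol; the order of the two holds, with the methoxymethyl member the lower at M06-2X/def2-TZVP as at ωB97M-V/def2-TZVP.

How often such an estimate holds was counted on some computed cases of the class; for further cases it may hold less often.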